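When a single step has to move a hydrogen between two heteroatoms and also join an oxygen to a carbon, which of the two events runs ahead?

The step in question is `C[N:9]=[C:5]=NCC#N.[O:3]=[CH:7][OH:8]>>C[NH:9]/[C:5](=N/CC#N)[O:3][CH:7]=[O:8]`. The step drawn here, read from left to right, is an addition of a carboxylic acid to a carbodiimide over a ring of six, giving the O-acylisourea. Partner A is `C[N:9]=[C:5]=NCC#N`, which bears C5 and N9, and partner B is `[O:3]=[CH:7][OH:8]`, which bears O3, H8, C7 and O8.

In partner A, C5 is the middle carbon of the chain of three atoms with a nitrogen on either side. N9 bears a methyl group, and the other nitrogen bears a methylene carrying the cyano group. In partner B, C7 holds O3 as its double-bonded oxygen and O8 as its hydroxyl oxygen, and O8 holds H8. The oxygen that ends up on C5 is thus the one that starts out with no hydrogen. Reading across the arrow, two bonds form and one breaks: N9-H8 and C5-O3 are new, and O8-H8 is lost. In the same step O3-C7 drops to a single bond, C7-O8 rises to a double bond, and N9-C5 drops to a single bond. The methyl group and the cyano group stand apart from all of these changes, and the hydrogen on C7 stays where it is.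

How far has each bond come at the saddle point? The optimised structure, with a single imaginary frequency of 751i cm-1, has N9-H8 at 1.19 Å and C5-O3 at 2.07 Å and O8-H8 at 1.31 Å at the transition state. The ends of the path offer O8-H8 measuring 1.00 Å at the reactant end of the path, N9-H8 measuring 1.02 Å at the product end of the path and C5-O3 measuring 1.41 Å.

By bond order is meant the Wiberg bond order in the IAO basis, by charge the IAO charge, at B3LYP-D3(BJ)/def2-SVP. N9-H8 has made 56% of its change in bond order at the transition state, and O8-H8 has made 57% of its change in bond order. C5-O3 has made 26% of its change in bond order. As for the sequence, along the path N9-H8 changes before C5-O3, and along the path O8-H8 and N9-H8 change together. The path runs in one stage, and the saddle point is central. The three forming and breaking bonds have made 46% of their change in bond order on average at the transition state.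

Which atoms carry the motion across the saddle point? O8-H8 makes up 56% of the stretching of the three forming and breaking bonds in the imaginary mode, N9-H8 makes up 40% of the stretching of the three forming and breaking bonds in the imaginary mode, and C5-O3 makes up 5% of the stretching of the three forming and breaking bonds in the imaginary mode.

Which partner gives electrons? Partner A has given up 0.18 e of charge at the transition state, and partner B has taken up 0.18 e of charge at the transition state.

The energies come next. Here the level is ωB97M-V/def2-TZVP//B3LYP-D3(BJ)/def2-SVP in the gas phase, energies are told in electronic energy and a barrier is measured from the complex of the two partners, save where something else is named. Of the two frontier pairings, the gap from the HOMO of partner A to the LUMO of partner B at B3LYP-D3(BJ)/def2-SVP, 7.1 eV, is smaller than the gap from the HOMO of partner B to the LUMO of partner A at B3LYP-D3(BJ)/def2-SVP, 8.1 eV.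

What does it cost to bend each partner into shape? The electronic distortion energy of partner A at B3LYP-D3(BJ)/def2-SVP in the gas phase, 15.6 kcal/mol, is smaller than that of partner B, 35.7 kcal/mol. Against that cost stands an electronic interaction energy of -49.7 kcal/mol between the two distorted partners at the transition state at B3LYP-D3(BJ)/def2-SVP in the gas phase.

How high is the step itself? The barrier in electronic energy above the complex of the two partners in the gas phase, always with the saddle point and the minima on both sides as optimised at B3LYP-D3(BJ)/def2-SVP, comes to 16.1 kcal/mol at B3LYP-D3(BJ)/def2-SVP, 16.3 kcal/mol at B3LYP-D3(BJ)/6-31G(d), 14.8 kcal/mol at PBE0-D3(BJ)/def2-SVP, 19.2 kcal/mol at ωB97X-D/def2-TZVP and 18.6 kcal/mol at ωB97M-V/def2-TZVP.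

Where does the step end? It ends with a reaction energy of -10.2 kcal/mol at ωB97M-V/def2-TZVP//B3LYP-D3(BJ)/def2-SVP in the gas phase, in electronic energy, between the minima at the two ends of the path.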